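Which bonds have to be made and which broken, named by atom labels, when the two molecules of `[CH2:5]=[S+:9][O-:1].Fc1cc(F)cc([C:7]#[CH:4])c1>>Fc1cc(F)cc([C:7]2=[CH:4][O:1][S:9][CH2:5]2)c1` join?

The step drawn here, read from left to right, is a 1,3-dipolar cycloaddition of a sulfine (a thiocarbonyl oxide) to an alkyne.

Two bonds have to be made: C5-C7 and O1-C4. No pair of bonded atoms is taken apart in the drawing, and the bonds that change are multiple bonds. C5-S9 is a double bond on the left and drops to a single bond on the right. C7-C4 is a triple bond on the left and a double bond on the right.

The left side holds two molecules. The sulfine `[CH2:5]=[S+:9][O-:1]` is a chain of three heavy atoms, with S9 in the middle, the methylene carbon C5 at one end and O1 at the other. S9 carries a formal positive charge and O1 a formal negative one. The alkyne `[CH:4]#[C:7]c1cc(F)cc(F)c1` is a terminal one: C4 carries a hydrogen, and C7 carries a phenyl ring with a fluorine atom at each of its two meta positions.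

The right side holds one molecule, `Fc1cc(F)cc([C:7]2=[CH:4][O:1][S:9][CH2:5]2)c1`, a five-membered ring that runs C7, C4, O1, S9, C5 and back to C7. The new bond C5-C7 ends at the alkyne carbon with the aryl ring, and the new bond O1-C4 ends at the alkyne carbon with the hydrogen. S9 and O1 carry no formal charge in this ring.

Energies, geometries and harmonic frequencies alike come from B3LYP-D3(BJ)/def2-SVP, gas phase; both reaction energies are differences between the separate, relaxed molecules of the two sides, product side less reactant side; in this class two molecules become one. The electronic reaction energy of this step, -66.4 kcal/mol, becomes -61.4 kcal/mol with zero-point energy: the correction amounts to +5.0 kcal/mol. Every vibration keeps some energy even at absolute zero, its zero-point energy; two molecules end as one, so free motion has turned into further vibrations, and the product side holds more zero-point energy. Leaving the class aside and counting all 22,029 computed steps in which two molecules become one, none larger than 28 non-hydrogen atoms, the corrections centre on a median of +4.5 kcal/mol, with four in five between +3.4 kcal/mol and +5.6 kcal/mol; for a step whose class is not counted, that gives: electronic reaction energy plus 4.5 kcal/mol, margin 1.1 kcal/mol. That margin comes from the classes counted, most of them cycloadditions, and holds less often outside them. For the 679 steps counted in this class alone the correction has a median of +4.3 kcal/mol and spans +3.8 kcal/mol to +4.8 kcal/mol in four cases of five; the step told here stands over that range. The reaction energy with zero-point energy of a further step of this class is estimated by its electronic reaction energy plus 4.3 kcal/mol, the margin being 0.5 kcal/mol (how far that range reaches from its median); what the margin covers is the correction's spread, not the error of a reaction energy. On this step the coarser rule gives -61.9 kcal/mol against -61.4 kcal/mol computed: 0.5 kcal/mol apart, inside the coarser rule's margin of 1.1 kcal/mol. With the class's median instead, -66.4 kcal/mol plus 4.3 kcal/mol makes -62.1 kcal/mol, 0.7 kcal/mol away from the computed -61.4 kcal/mol, outside the class's margin of 0.5 kcal/mol; here the coarser rule comes nearer. A basis as small as def2-SVP describes oxidised sulfur poorly. With the geometries unchanged, a better level, ωB97M-V/def2-TZVP, gives this step an electronic reaction energy of -52.3 kcal/mol.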